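The bonds to be made in `[H]/[O+:8]=[C-:4]/[OH:7].CC(O)C[CH2:2]O>>CC(O)C[CH:2](O)[CH:4]([OH:7])[OH:8]` are C4-H2 and C4-C2, and the bond to be broken is C2-H2. These three bonds link just three atoms: C4, C2 and H2. C4 is the carbon of `[H]/[O+:8]=[C-:4]/[OH:7]`, drawn with a formal negative charge, a double bond to O8 and a single bond to the hydroxyl oxygen O7. O8 carries a hydrogen and the formal positive charge. The other reactant, `CC(O)C[CH2:2]O`, is a chain of four carbons with two hydroxyl groups, and C2 is the carbon at one end, bearing a hydroxyl group, H2 and a further hydrogen. In `CC(O)C[CH:2](O)[CH:4]([OH:7])[OH:8]` the chain has five carbons. C4 stands at its end with four single bonds, to C2, the former H2, O7 and O8, so the formal charges are gone and C4-O8 drops to a single bond. H2 therefore has to pass from C2 to C4, the same pair of carbons that is to be joined.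

For the energies and bond orders that come next, two conventions apply. The level is B3LYP-D3(BJ)/def2-SVP in the gas phase and the energies are given in electronic energy, unless something else is named; a barrier is counted from the complex of the two partners. The bond orders are of Wiberg's kind, in the IAO basis and the charges are IAO charges.

The atoms to look at are C4, C2 and H2: at 24% of the stretch of the path in which the bonds change the electronic energy at B3LYP-D3(BJ)/def2-SVP in the gas phase is 17.1 kcal/mol above the complex of the two partners, with C4-H2 at 1.59 Å (bond order 0.18), C4-C2 at 2.62 Å (0.12), C2-H2 at 1.10 Å (0.76). Where does the transition state lie? The transition state comes at 45% of the stretch of the path in which the bonds change. Judged by how far the bond changes have come, the transition state is late. How high is it? The calculation gives a 40.2 kcal/mol barrier in electronic energy above the complex of the two partners at B3LYP-D3(BJ)/def2-SVP in the gas phase, and beside it stands a 50.5 kcal/mol barrier in electronic energy above the complex of the two partners at ωB97M-V/def2-TZVP//B3LYP-D3(BJ)/def2-SVP in the gas phase.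

Do the bonds change together or one after the other? Along the path the bonds change in one stage. At what points of the stretch do the three bonds reach the middle of their change? C4-H2 reaches half of its change at 36% of the stretch of the path in which the bonds change, C2-H2 reaches half of its change at 36% of that stretch and C4-C2 reaches half of its change at 48% of that stretch. Which of the new bonds has come further at the transition state? At the transition state, C4-C2 is less advanced than C4-H2. How do the two bonds at H2 compare there? C2-H2 and C4-H2 are about equally far along at the transition state. And C2-H2 against C4-C2? At the transition state, C2-H2 is further along than C4-C2.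

The next atom to look at is H2, between C2 and C4: at 49% of the stretch of the path in which the bonds change the electronic energy at B3LYP-D3(BJ)/def2-SVP in the gas phase is 39.1 kcal/mol above the complex of the two partners, with C4-H2 at 1.10 Å (bond order 0.85), C4-C2 at 2.48 Å (0.49), C2-H2 at 1.90 Å (0.06). At 49% of that stretch the path is not yet at its end: the energy there lies 71.2 kcal/mol above the minimum at the product end of the path. The reaction has a reaction energy in electronic energy between the minima at the two ends of the path at B3LYP-D3(BJ)/def2-SVP in the gas phase that comes to -32.1 kcal/mol.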